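In `Clc1ccc([N:7]=[N+:2]=[N-:4])cc1.C[C:6]#[C:1]c1ccoc1>>C[c:6]1[n:4][n:2][n:7](-c2ccc(Cl)cc2)[c:1]1-c1ccoc1`, the bonds to be made are N7-C1 and N4-C6, and the drawing marks no bond as broken outright. N7 carries the chlorophenyl ring, C1 carries the furan ring and C6 carries the methyl group. C1-C6 is the triple bond of the alkyne as drawn, N2-N4 lies in the azide chain, and both stand in the ring of the product. That product holds a five-membered ring of three nitrogens and two carbons.

The step drawn here, read from left to right, is a 1,3-dipolar cycloaddition of an azide to an alkyne.

What has to be known before anyone quotes a barrier for this step? One saddle point lies between the two ends, yet how many numbers can it carry? Which kind of energy is meant, and counted from where? Does each correction move the value, and by how much?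

A number is worth nothing until its terms are stated. Here they are: unless something else is named, barriers are counted from the separated molecules and given in electronic energy, in the gas phase, at ωB97M-V/def2-TZVP//B3LYP-D3(BJ)/def2-SVP. On those terms the saddle point has a 19.8 kcal/mol barrier above the separated molecules, in electronic energy at ωB97M-V/def2-TZVP//B3LYP-D3(BJ)/def2-SVP in the gas phase.

The next term to examine is a vibrational one. Zero-point energy is the vibrational energy that a molecule keeps even in its lowest state, and a bare electronic energy leaves it out. Counting it, the calculation arrives at a 20.3 kcal/mol barrier above the separated molecules, in electronic energy with zero-point energy at ωB97M-V/def2-TZVP//B3LYP-D3(BJ)/def2-SVP in the gas phase. Is that a shift to worry about? At B3LYP-D3(BJ)/def2-SVP in the gas phase, electronic energy with zero-point energy in place of electronic energy moves the barrier, counted from the separated molecules, by 0.5 kcal/mol: the two values count as about the same.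

Enthalpy is the next thing to ask about. This kind of energy brings a 20.0 kcal/mol barrier above the separated molecules, in enthalpy at ωB97M-V/def2-TZVP//B3LYP-D3(BJ)/def2-SVP in the gas phase. Set beside the bare electronic value, at B3LYP-D3(BJ)/def2-SVP in the gas phase, enthalpy in place of electronic energy moves the barrier, counted from the separated molecules, by 0.2 kcal/mol: the two values count as about the same.

What of free energy? Here the step shows a 33.7 kcal/mol barrier above the separated molecules, in free energy (harmonic, 1 atm) at ωB97M-V/def2-TZVP//B3LYP-D3(BJ)/def2-SVP in the gas phase. The size of that step away from the electronic value has to be stated plainly: at B3LYP-D3(BJ)/def2-SVP in the gas phase, free energy (harmonic, 1 atm) in place of electronic energy raises the barrier, counted from the separated molecules, by 13.9 kcal/mol.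

Does the treatment of the low modes matter? Taken after Grimme, they give a 34.6 kcal/mol barrier above the separated molecules, in free energy (low modes after Grimme, 1 atm) at ωB97M-V/def2-TZVP//B3LYP-D3(BJ)/def2-SVP in the gas phase. At B3LYP-D3(BJ)/def2-SVP in the gas phase, free energy (low modes after Grimme, 1 atm) in place of electronic energy raises the barrier, counted from the separated molecules, by 14.8 kcal/mol.

One choice remains to be checked, the standard state. With the other standard state, the harmonic free energy gives a 31.8 kcal/mol barrier above the separated molecules, in free energy (harmonic, 1 M) at ωB97M-V/def2-TZVP//B3LYP-D3(BJ)/def2-SVP in the gas phase. At B3LYP-D3(BJ)/def2-SVP in the gas phase, free energy (harmonic, 1 M) in place of electronic energy raises the barrier, counted from the separated molecules, by 12.0 kcal/mol. Low modes after Grimme on that same standard state give a 32.7 kcal/mol barrier above the separated molecules, in free energy (low modes after Grimme, 1 M) at ωB97M-V/def2-TZVP//B3LYP-D3(BJ)/def2-SVP in the gas phase. At B3LYP-D3(BJ)/def2-SVP in the gas phase, free energy (low modes after Grimme, 1 M) in place of electronic energy raises the barrier, counted from the separated molecules, by 12.9 kcal/mol.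

Where does the step lead, once past the saddle point?

The step shows a reaction energy of -57.9 kcal/mol between the minima at the two ends of the path, in electronic energy at B3LYP-D3(BJ)/def2-SVP in the gas phase. The path ends with a reaction energy of -62.0 kcal/mol between the minima at the two ends of the path, in electronic energy at ωB97M-V/def2-TZVP//B3LYP-D3(BJ)/def2-SVP in the gas phase.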